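Which bonds change between the named atoms in the step `C[C:2]#[N+:9][C-:10](c1ccccc1Cl)[CH:1]=[C:6](C)[CH3:3]>>C/[CH:2]=[N:9]/[C:10](c1ccccc1Cl)=[CH:1]\[C:6](C)=[CH2:3]`?

H3-C2 has to form and H3-C3 has to break. As drawn, from left to right, this step is a [1,6] shift of hydrogen from a methyl group, cis to the dipole on the far carbon of the vinyl group, to the nitrile carbon of a C-vinyl nitrile ylide, giving a 2-azatriene.

The reactant is neutral overall and carries two formal charges: plus on N9 and minus on C10. N9 stands between two carbons, with a triple bond to C2 and a single bond to C10. C2 bears one methyl group and no hydrogen. C10 bears a phenyl ring with a chlorine on the ring carbon next to the point of attachment, and a single bond joins it to C1. C1 carries one hydrogen and a double bond to C6. C6 bears two methyl groups; one of them is C3, which holds H3 and two other hydrogens.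

H3 passes from C3 to C2, and C3 becomes a methylene end. C3-C6 rises to a double bond, C6-C1 drops to a single bond, and C1-C10 rises to a double bond. The triple bond at C2 becomes a double bond to N9, and C2 in the product bears the former H3 beside its methyl group. The product carries no formal charge on any atom.

As its zero a barrier has the reactant at its lowest located minimum; a solvent model enters by single points alone, on the geometries optimised in the gas phase; all barriers rest on electronic energies from B3LYP-D3(BJ)/def2-SVP. This step has a barrier of 12.5 kcal/mol in a conductor-like polarizable continuum model of acetonitrile and one of 13.1 kcal/mol in the SMD (solvation model based on density) continuum model of acetonitrile: a change of +0.6 kcal/mol. Across the 166 steps counted in this class, the median shift of the barrier is +0.6 kcal/mol; eight of ten lie between +0.5 kcal/mol and +0.8 kcal/mol; this step belongs to those counted and lies within that span. With a further step of the class in view, add 0.6 kcal/mol to its barrier in the conductor-like model of acetonitrile to estimate the one in the SMD model of acetonitrile, the margin being 0.2 kcal/mol (so far does the span reach from its median); the margin is as wide as the shift scatters in the class and says nothing of a model's accuracy. Put to this step, the rule gives 12.5 kcal/mol plus 0.6 kcal/mol, or 13.1 kcal/mol: to the tenth the barrier computed in the SMD model of acetonitrile; had nothing been added, 0.6 kcal/mol would lie between the two.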